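The 3-furyl member: `c1cc([C@@H:6]2[CH:8]=[CH:9][CH2:3][N:2]=[N:5]2)co1>>c1cc(/[CH:6]=[CH:8]\[CH:9]=[CH2:3])co1.[N:5]#[N:2]`

The cyclobutyl member: `C1CC([C@H:6]2[CH:8]=[CH:9][CH2:3][N:2]=[N:5]2)C1>>C1CC(/[CH:6]=[CH:8]\[CH:9]=[CH2:3])C1.[N:5]#[N:2]`

Each of the two reactions drawn here, read from left to right, is a retro-Diels-Alder loss of dinitrogen from a 3,6-dihydropyridazine to a diene.

The single change: C6 carries a 3-furyl group in the 3-furyl member and a cyclobutyl group in the cyclobutyl member. Everything else in the drawn reaction is common to both. The 3-furyl group is a five-membered ring with one oxygen, joined to C6 through a ring carbon that is not bonded to that oxygen. The cyclobutyl group is a four-membered ring of carbons, joined to C6 through one of them.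

Each reactant has a six-membered ring of four carbons and two nitrogens. Going round it: C6, C8, C9, C3, N2, N5. The drawn ring double bonds are C8-C9 and N2-N5, and C3 is a methylene. The changed group sits directly on C6, an atom that loses a bond in the reaction.

Same bond changes in both reactions: C6-N5 breaks and C3-N2 breaks. C6-C8 rises to a double bond, C9-C3 rises to a double bond, and C8-C9 drops to a single bond. N2-N5, double in the ring, is triple in the product.

Products: dinitrogen, made of N2 and N5, and an open-chain diene running C6, C8, C9, C3, with the changed group on C6 and C3 as the terminal methylene.

Which barrier is the lower is said only for gaps over 1.0 kcal/mol; the numbers compared are electronic energies in the gas phase; one set of geometries, from B3LYP-D3(BJ)/def2-SVP, serves both levels; a barrier means, for both members, the height above the reactant at its lowest located minimum.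

For the 3-furyl member the barrier at B3LYP/def2-SVP is 8.9 kcal/mol, for the cyclobutyl member it is 11.2 kcal/mol: the two lie 2.3 kcal/mol apart, and the 3-furyl member has the lower barrier.

At B3LYP-D3(BJ)/def2-SVP the barrier is 8.5 kcal/mol for the 3-furyl member and 11.9 kcal/mol for the cyclobutyl member; the 3-furyl member's is the lower by 3.4 kcal/mol.

Between B3LYP/def2-SVP and B3LYP-D3(BJ)/def2-SVP the two barriers move by -0.4 kcal/mol (the 3-furyl member) and +0.7 kcal/mol (the cyclobutyl member); the cyclobutyl member's barrier less the 3-furyl member's makes a gap of +2.3 kcal/mol before the change and of +3.4 kcal/mol after, a move of 1.1 kcal/mol.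

With 315 pairs of 253 reactions of this class counted, a barrier's move has a median size of 0.4 kcal/mol, a gap's move one of 0.3 kcal/mol, and eight of ten gaps move by no more than 0.8 kcal/mol; of the 159 pairs whose gap is called at B3LYP/def2-SVP, the order at B3LYP-D3(BJ)/def2-SVP is the same in 128, the reverse in 1 and too close to call in 30; the count takes in this pair too.

With a further pair of the class in view, what the gap is at B3LYP/def2-SVP serves as the estimate at B3LYP-D3(BJ)/def2-SVP, and eight of ten stay within 0.8 kcal/mol of that; a barrier by itself moves by 0.4 kcal/mol in the median, more than a gap (0.3 kcal/mol) but less than twice as far; none of these numbers says how accurate either level is.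

The gap of this pair moves by 1.1 kcal/mol, which lies beyond the 0.8 kcal/mol that covers eight cases of ten; the 3-furyl member has the lower barrier at B3LYP/def2-SVP and at B3LYP-D3(BJ)/def2-SVP alike: the order holds.

How often such an estimate holds was counted on some computed cases of the class; for further cases it may hold less often.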